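Let us start at the reactant end of the path, with the reaction as drawn in front of you: `[H]/[O+]=[C-:1]/[C:6](=[CH:9]\[OH:8])[CH3:2]>>O[C:1]#[C:6][CH:9]([OH:8])[CH3:2]`.

What do you see on the left? C1 carries a formal minus charge and is double-bonded to an oxygen with a formal plus charge, and that oxygen holds one hydrogen. C6 is bonded to C1, carries the methyl carbon C2 and is double-bonded to C9. C9 carries one hydrogen and the hydroxyl oxygen O8.

Now the right side: what has changed in the drawing? The formal charges are gone, and the oxygen on C1 is a plain hydroxyl oxygen. The methyl carbon C2 now sits on C9, so the methyl group has moved to the neighbouring carbon, and C6 holds only C1 and C9. Count the bonds that must change. One bond forms, C9-C2, and one breaks, C2-C6. C1-C6 is drawn single on the left and triple on the right. C9-C6 is drawn double on the left and drops to a single bond on the right, as does the bond between C1 and its oxygen. At the transition state, three of the five labelled atoms form a ring, and a bond that changes lies outside it.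

That leaves several questions open. How many stages does the path have? Where does the transition state lie, and how high is it? Do C9-C2 and C2-C6 change together, or one after the other?

We need two conventions to answer these. For the energies, the level is B3LYP-D3(BJ)/def2-SVP in the gas phase and the energies are given in electronic energy, unless something else is named; a barrier is counted from the minimum at the reactant end of the path. For the bonds, by bond order is meant the Wiberg bond order in the IAO basis.

The stages come quickly: the path has a single stage. Now keep your eye on the two distances around the methyl carbon, C9-C2 and C2-C6: 51% into the stretch of the path in which the bonds change, the electronic energy at B3LYP-D3(BJ)/def2-SVP in the gas phase stands at 60.7 kcal/mol above the minimum at the reactant end of the path; C9-C2 is 2.01 Å long (bond order 0.34), C2-C6 is 1.72 Å long (0.66).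

Where is the top of the climb? The transition state lies at 60% of the stretch of the path in which the bonds change. And how high is it? The calculation finds a barrier in electronic energy above the minimum at the reactant end of the path at B3LYP-D3(BJ)/def2-SVP in the gas phase that comes to 62.7 kcal/mol. Beside it stands a barrier in electronic energy above the minimum at the reactant end of the path at ωB97M-V/def2-TZVP//B3LYP-D3(BJ)/def2-SVP in the gas phase that comes to 59.8 kcal/mol.

Does the top lean toward either end of the path? Judged by how far the bond changes have come, the transition state is central. Which has come further at that point, the bond being made or the bond being broken? At the transition state, C2-C6 and C9-C2 are about equally far along. And at what point is each of them half changed? C9-C2 is half changed at 62% of the stretch of the path in which the bonds change, and C2-C6 is half changed at 59% of that stretch.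

Past the top, look once more at the two distances around the methyl carbon: 96% into the stretch of the path in which the bonds change, the electronic energy at B3LYP-D3(BJ)/def2-SVP in the gas phase stands at 34.7 kcal/mol above the minimum at the reactant end of the path; C9-C2 is 1.62 Å long (bond order 0.91), C2-C6 is 2.18 Å long (0.05). The point at 96% of that stretch is not the path's end: its energy stands 31.2 kcal/mol above the minimum at the product end of the path. The calculation gives a reaction energy of 3.5 kcal/mol in electronic energy between the minima at the two ends of the path at B3LYP-D3(BJ)/def2-SVP in the gas phase.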